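How high is the barrier in this step? Turn first to the drawing: `[Rh+2:1]<-1<-2<-3<-4(<-[n:2]5c6ccc(cc6nc(-c6ccc(cc6)F)c5-c5ccnc[cH:6]5)OC)([O:5]C(C)=[O:4])<-[cH]5[cH-]1[cH]2[cH]3[cH]54>>[Rh+2:1]<-1<-2<-3<-45(<-[cH]6[cH]4[cH-]3[cH]1[cH]62)(<-[n:2]1c2c(nc(-c3ccc(F)cc3)c1-c1[c:6]5cncc1)cc(cc2)OC)<-[O:5]=C(C)[OH:4]` The step is a carbon-hydrogen cleavage at rhodium in which a bound carboxylate takes the hydrogen. In the drawing Rh1-C6 and H6-O4 form while C6-H6 breaks. Coordinates and energies come from the neural network potential OrbMol v2. An arrow shows a ligand atom that lends electrons to the metal, and arrows from neighbouring carbons stand together for one side-on hold. At the start Rh1 carries cyclopentadienyl and acetate, and the quinoxaline lends N2 as well. The quinoxaline carries a methoxy group on its benzo ring, a fluorophenyl group on the carbon beside its far nitrogen, and a pyridine ring on the carbon beside N2. C6 is the pyridine carbon beside the point of attachment, with a single carbon between it and the ring nitrogen. The drawing leaves it out, but at the start C6 is in contact with Rh1. The start is the form with one carboxylate arm free, and the cost of reaching it from the chelate is not counted. The whole is a cation with one charge, taken without a counterion. In the end drawing a ring through Rh1, N2, C6 and the carbons that join them stands closed, and the acetate has become acetic acid held at O5.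

The forecaster saw the drawing, the kind of step and a note on the starting form, and no number. It reasoned that the contact at the start had already paid much of the cost of bringing the pyridine ring into place, leaving a concerted, deprotonation-like transfer in which O4 took H6 while Rh1 closed a metallacycle through N2 and C6. The bare cyclopentadienyl ring left the cationic metal electrophilic and uncrowded, and the ring nitrogen made the hydrogen on C6 more acidic, even from a position not directly next to that carbon. The rigid aryl-substituted quinoxaline had to twist the pyridine toward the metal, but the start had largely adopted that geometry, so the forecaster looked for a modest barrier. The product gained a strong metal-aryl bond, helped by the electron-poor ring, yet acetic acid held through O5 was a weaker ligand than acetate and the ion-pair-like attraction was lost, so it looked for slight exothermicity. At the saddle point it pictured the bond from Rh1 to C6 as almost complete and H6 roughly midway between C6 and O4.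

OrbMol v2 aims to copy ωB97M-V/def2-TZVPD; a small network taught at that level on similar steps corrected its electronic energies. The electronic energies contain no zero-point energy, while a hydrogen moves in this step. The measure is gas-phase electronic energy, from the first minimum. The answer to the question is a climb of 6.3 kcal/mol to the saddle point. The path started from one starting conformer. On the barrier the forecaster named 9.0 kcal/mol, which is 2.7 kcal/mol too high. The step ends 10.2 kcal/mol below its start, leaving 16.5 kcal/mol for the reverse step. The guess of -3.0 kcal/mol for end minus start turned out 7.2 kcal/mol too high. Now the geometry, atom by atom. At the transition state Rh1-C6 stands at 2.18 Å; it is 2.47 Å in the first minimum and 2.02 Å in the second minimum. The forecast of 2.18 Å for Rh1-C6 in the transition state met the computed value. C6-H6 runs from 1.09 Å in the first minimum to 1.30 Å at the saddle. The guess for C6-H6 at the transition state, 1.33 Å, lay 0.03 Å too long. At the saddle point H6-O4 is 1.34 Å, in the second minimum 0.98 Å. At the transition state the angle C6-H6-O4 comes to 170°. In the first minimum Rh1-O5 is 2.02 Å, at the saddle point 2.06 Å, in the second minimum 2.14 Å. At the saddle point the angle N2-Rh1-C6 is 77°, in the second minimum 78°, and the angle O5-Rh1-C6 measures 100° in the transition state. The remaining steps of the cycle were left out.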